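How does this fluorinated four-membered ring come open, and how high is the barrier to that?

Start with the reaction as drawn, and with what sits on each atom of the ring: `O=[C:1]1[CH:8]=[CH:5][C@@:6]1(F)Cc1ccccc1>>O=[C:1]=[CH:8]/[CH:5]=[C:6](/F)Cc1ccccc1`. On the left stands a four-membered ring of carbon atoms. C1 is a carbonyl carbon, with its oxygen outside the ring. Next along the ring come C8 and C5, each bearing one hydrogen, and a double bond joins these two. C6 has four single bonds: one to C5, one to C1, which completes the ring, one to a fluorine atom and one to the methylene carbon of a benzyl group. The drawing marks C6 as a stereocentre.

So the groups are unevenly placed. The oxygen stands on C1, the fluorine and the benzyl group stand on C6, and those two atoms are the ends of C1-C6. C8 and C5 carry hydrogen alone.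

Now go through the right-hand structure atom by atom. It is an open chain that runs from the oxygen through C1, C8 and C5 to C6. C1 has two double bonds, one to the oxygen and one to C8, so C1 is a ketene carbon. C6 has three neighbours, and it still holds the fluorine and the benzyl group. Nothing has been added or taken away, so the two structures are isomers.

That gives the bookkeeping for the ring. C1-C6 breaks. C1-C8 rises to a double bond. C5-C6 rises to a double bond. C8-C5 drops to a single bond. All four changes belong to the same step, with one saddle point between the two minima.

How high does that saddle point stand?

No structure was relaxed in a solvent: each number there rests on single points at the gas-phase geometries and is set against the gas phase; energies are electronic, at B3LYP-D3(BJ)/def2-SVP, the barrier counted from the minimum at the reactant end of the path; 0.5 kcal/mol or less counts as about the same. For this opening of the ring, the calculation finds a barrier of 24.8 kcal/mol in the gas phase. Acetonitrile raises the barrier by 1.7 kcal/mol in the conductor-like model and raises it by 1.9 kcal/mol in SMD. Toluene raises the barrier by 0.9 kcal/mol in the conductor-like model and raises it by 1.1 kcal/mol in SMD. Acetonitrile leaves the barrier 0.8 kcal/mol above where toluene leaves it, both in the conductor-like model. The charges are IAO charges. The labelled atoms are the carbonyl carbon C1, the alkene carbons C8 and C5, and C6, which bears the fluorine and the benzyl group; at them C1-C6 breaks, C1-C8 and C5-C6 rise to double bonds, and C8-C5 drops to a single bond. Signs aside, the labelled atoms bear about as much charge at the transition state as at the reactant end of the path. In every 100 steps computed alike whose labelled atoms bear about as much charge, signs aside, at the transition state, acetonitrile in the conductor-like model lowers the barrier in 48, raises it in 17 and leaves it about the same in 35: this step belongs to the 17 with the higher barrier; in SMD acetonitrile raises this step's barrier.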